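The bonds to be made and broken are marked by the atom labels of the reaction `CCC(=O)[C@H:6]([CH:1]=[CH2:8])[N+:4](C)(C)[O-:2]>>CCC(=O)/[CH:6]=[CH:1]/[CH2:8][O:2][N:4](C)C`. As drawn, from left to right, this step is a [2,3]-Meisenheimer rearrangement of an allylic amine oxide.

The reactant, `[CH2:8]=[CH:1][C@@H:6](C(=O)CC)[N+:4](C)(C)[O-:2]`, is a net neutral molecule with two formal charges: N4 carries a formal positive charge and O2, bonded to it, a formal negative charge. N4 also bears two methyl groups and is bonded to C6. C6 is a stereocentre that carries the propanoyl group through its carbonyl carbon. It also carries a vinyl group, in which C1 is the inner carbon and C8 the terminal methylene end.

The product, `CCC(=O)/C=C/CON(C)C`, is an open-chain molecule with no formal charges. It combines a ketone conjugated with a carbon-carbon double bond and an oxygen-substituted dimethylamino group at the far end of the chain.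

The new bond is C8-O2, which joins the methylene end of the vinyl group to the oxygen. C6-N4 breaks, which detaches the nitrogen from the stereocentre. C1-C6 rises to a double bond, and C8-C1 drops to a single bond. C6 is therefore a trigonal alkene carbon in the product, and its stereocentre is gone. The new double bond is drawn trans, with the carbonyl carbon on C6 and C8 on C1 on opposite sides.

A single level serves throughout, B3LYP-D3(BJ)/def2-SVP in the gas phase, for geometries and harmonic frequencies too; the two reaction energies told here are taken between the reactant and the product, each at its lowest located minimum, as the product side's energy less the reactant side's; throughout this class one molecule becomes another. In electronic energy the reaction energy is -17.9 kcal/mol, with zero-point energy -18.6 kcal/mol: this step's correction comes to -0.7 kcal/mol. Every vibration keeps some energy even at absolute zero, its zero-point energy, and the correction is the change of that energy; as many molecules leave as entered, and what changes is how stiff the vibrations are. Over all 17,607 computed steps in which one molecule becomes another, whatever their class, none larger than 26 non-hydrogen atoms, the median correction is 0.0 kcal/mol, four in five from -0.9 kcal/mol to +1.9 kcal/mol; where no class is known, the rule by the count of molecules adds nothing to the electronic reaction energy; keep a margin of 1.9 kcal/mol. Within the class, over 91 counted steps, the correction has its median at -0.6 kcal/mol; -1.0 kcal/mol to -0.1 kcal/mol holds four of five; this step lies inside that range. The class's own rule puts the reaction energy with zero-point energy of a further step of the class at its electronic reaction energy less 0.6 kcal/mol, margin 0.5 kcal/mol, and at least four in five of the counted corrections lie that near the median; a margin here is on the correction alone, not on the reaction energy's own accuracy; a class whose margin is over half of its median (0.5 kcal/mol on 0.6 kcal/mol) settles the correction's sign in four cases of five and leaves its size between -1.0 kcal/mol and -0.1 kcal/mol: the sign carries over, the amount does not. On this step the rule by the count of molecules adds nothing: -17.9 kcal/mol against -18.6 kcal/mol computed, 0.7 kcal/mol apart, inside the count's margin of 1.9 kcal/mol. With the class's median instead, -17.9 kcal/mol less 0.6 kcal/mol makes -18.5 kcal/mol, 0.1 kcal/mol away from the computed -18.6 kcal/mol, inside the class's margin of 0.5 kcal/mol; the nearer estimate is the class's.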